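In `CN(C)C(=O)[CH:3]=[N+:2]=[N-:9].C/[CH:5]=[CH:6]/C=O>>CN(C)C(=O)[C@H:3]1[N:2]=[N:9][C@@H:6](C=O)[C@@H:5]1C`, the bonds to make are C3-C5 and N9-C6, and the bonds that drop to a single bond are C3-N2 and C5-C6. The step drawn here, read from left to right, is a 1,3-dipolar cycloaddition of a diazo compound to an alkene.

Take the diazo compound, `CN(C)C(=O)[CH:3]=[N+:2]=[N-:9]`, and walk along its reacting chain. C3 carries one hydrogen and is double-bonded to N2. C3 is also joined to the carbonyl carbon of a dimethylamide group, so the amide sits directly on the carbon of the diazo unit. N2, in the middle of the chain, carries the formal plus charge. N9, at the open end, carries the formal minus charge and has no other substituent.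

Now the alkene, `C/[CH:5]=[CH:6]/C=O`, an unsaturated aldehyde with four carbons. Its double bond is C5-C6, drawn trans. C5 carries one hydrogen and a methyl group. C6 carries one hydrogen and the aldehyde group, so the carbonyl of the aldehyde sits directly next to the double bond.

The labels say how the two molecules join. C3 forms its new bond to C5, the carbon with the methyl group. N9 forms its new bond to C6, the carbon with the aldehyde group. C3-N2 drops to a single bond, and C5-C6 drops to a single bond as well. N2-N9 is drawn as a double bond on both sides of the arrow. Both molecules go in whole: no atom leaves and no hydrogen moves from one atom to another.

The product is `CN(C)C(=O)[C@H:3]1[N:2]=[N:9][C@@H:6](C=O)[C@@H:5]1C`, a five-membered ring of three carbons and two nitrogens. Going round it, C3 is bonded to N2, N2 to N9, N9 to C6, C6 to C5, and C5 back to C3. The dimethylamide group stays on C3, next to N2. The aldehyde group stays on C6, next to N9. The methyl group stays on C5, between C3 and C6. The formal charges of the diazo unit are gone, and the drawing gives a defined configuration at C3, C5 and C6.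

Energies are electronic, at B3LYP-D3(BJ)/def2-SVP in the gas phase, counted from the complex of the two partners; how far a bond has come means the share made of its change in Wiberg bond order between the path's two ends. 16.8 kcal/mol up to the saddle point, -13.2 kcal/mol from end to end of the path. At the saddle point C3-C5 measures 2.06 Å (bond order 0.45) and N9-C6 measures 2.45 Å (bond order 0.23). The 657 steps of its class, computed alike, have a median of 34% for how far the two forming bonds have come at the saddle point, and eight of ten lie between 27% and 39%; here it is 35% on the mean: this step lies inside that span. Of these steps the half with a reaction energy of -23.3 kcal/mol or under has its saddle points at a median of 32%, the other half at 37%: in this class the bonds have come less far at the saddle points of the more downhill steps; this step is of the less downhill half. Beside two other classes computed alike, from the most downhill on, each with its median reaction energy and the median of how far the bonds have come at its saddle points: a 1,3-dipolar cycloaddition of a nitrile ylide to an alkyne, 46 steps: -91.5 kcal/mol, 16%; this step's class, 657 steps: -23.3 kcal/mol, 34%; a [1,5]-sigmatropic shift of a silyl group around a cyclopentadiene ring, 152 steps: +1.4 kcal/mol, 51%. A next step of this step's class has 7 points to allow for around the class's median: eight of ten or more of its steps keep within that; less far the more downhill that next step is. For steps of this kind the more reliable ωB97M-V/def2-TZVP puts the reaction energy about 8 kcal/mol lower than B3LYP-D3(BJ)/def2-SVP does, which would make it about -21 kcal/mol for this step. At ωB97M-V/def2-TZVP the median reaction energy for this step's class would be about -31 kcal/mol in place of -23.3 kcal/mol.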